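`C[c:7]1[cH:9]o[n:3](C)[c:1]1=[O:8]`

Four atoms carry the bond changes in this rearrangement: N3, C1, C7 and C9 close into a ring of four at the saddle point, with O8 attached to C1 from outside it. The reactant `C[c:7]1[cH:9]o[n:3](C)[c:1]1=[O:8]` is a five-membered ring in which N3, bearing a methyl group, is joined to the carbonyl carbon C1 on one side and to the ring oxygen on the other; C1 is joined to the methyl-bearing C7, and C7 to C9, which closes the ring through the same oxygen. In the product `C[C:7]([C@H:9]1O[N:3]1C)=[C:1]=[O:8]` the N3-C1 bond breaks and the N3-C9 bond forms. C9, N3 and the ring oxygen then make up a three-membered ring, which hangs on C7 by a bond that has changed in kind: C7-C9 drops to a single bond. On the other side of C7, C1-C7 rises to a double bond, so that C7, C1 and O8 stand in a row of two cumulated double bonds.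

The saddle point and the minima on both sides of it were optimised at B3LYP-D3(BJ)/def2-SVP; the other levels considered are single points on those structures. Two questions are open for this case. How does the barrier respond when the dispersion term is left out? And what does a change of both functional and basis set do to it?

On the convention, what follows is electronic energy at B3LYP-D3(BJ)/def2-SVP in the gas phase wherever nothing else is named, with each barrier counted from the minimum at the reactant end of the path. As to the dispersion term, at B3LYP-D3(BJ)/def2-SVP, in electronic energy, the D3(BJ) dispersion term moves the barrier, counted from the minimum at the reactant end of the path, by 0.4 kcal/mol, which counts as about the same. For the second question, set against B3LYP-D3(BJ)/def2-SVP, M06-2X/def2-TZVP//B3LYP-D3(BJ)/def2-SVP lowers the barrier, counted from the minimum at the reactant end of the path, by 1.8 kcal/mol, both in electronic energy in the gas phase. What is shown concerns these levels and this one saddle point.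

As for the barriers themselves, keeping the structures of the saddle point and of the minima on both sides as B3LYP-D3(BJ)/def2-SVP gave them, the barrier in electronic energy above the minimum at the reactant end of the path in the gas phase is 86.9 kcal/mol at B3LYP-D3(BJ)/def2-SVP, 86.4 kcal/mol at B3LYP/def2-SVP and 85.0 kcal/mol at M06-2X/def2-TZVP.

The reaction energies come in the same order of levels. The calculation gives a 50.2 kcal/mol reaction energy in electronic energy between the minima at the two ends of the path at B3LYP-D3(BJ)/def2-SVP in the gas phase. With the dispersion term left out it gives a 49.3 kcal/mol reaction energy in electronic energy between the minima at the two ends of the path at B3LYP/def2-SVP//B3LYP-D3(BJ)/def2-SVP in the gas phase. The third level gives a 43.6 kcal/mol reaction energy in electronic energy between the minima at the two ends of the path at M06-2X/def2-TZVP//B3LYP-D3(BJ)/def2-SVP in the gas phase.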